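Notes to self, groups on the reacting atoms as drawn. The nitrone `C/[N+:9]([O-:3])=[CH:7]/C#N` has a methyl group on N9, and N9 carries the formal positive charge. N9 is also bonded to O3, which has no other neighbour and carries the formal negative charge. C7, the other end of the nitrone, has one hydrogen and a cyano group on it, and it is double-bonded to N9. The partner is methyl cyanoformate, `COC(=O)[C:2]#[N:1]`. Its nitrile carbon C2 sits directly on the carbonyl carbon of the methyl ester group, and C2 is triply bonded to N1.

Now what happens at these atoms. The two molecules join at both ends in the same step: C7-N1 forms and O3-C2 forms. C7-N9 drops to a single bond, and N1-C2 drops to a double bond. What's new in `COC(=O)[C:2]1=[N:1][C@@H:7](C#N)[N:9](C)[O:3]1` is a ring of five atoms, closed by those two new bonds. C7 is now a ring carbon joined to both nitrogens and still has its hydrogen, while C2 is joined to N1 and O3. N9 and O3 carry no formal charge now.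

Of this reaction's class 32 reactions are computed by us and summarised on a card (the numbers of one class's reactions, counted together); each is, as drawn, a 1,3-dipolar cycloaddition of a nitrone to a nitrile; all of them pair a nitrone with a cyanoformate ester, a carbamoyl cyanide, a sulfonyl cyanide or an N,N-disubstituted cyanamide. Measured from the separated molecules, every barrier here is an electronic energy at ωB97M-V/def2-TZVP//B3LYP-D3(BJ)/def2-SVP in the gas phase. The card's barriers: median 7.8 kcal/mol; eight in ten from 3.2 kcal/mol to 12.9 kcal/mol. The card checks itself: one member is left out and estimated by the median of the rest, and so each in turn; the mean miss is 3.6 kcal/mol, and 19% of the members are met within two kcal/mol. The other members' median gives this reaction 7.4 kcal/mol. Computed, this reaction's barrier comes to 13.6 kcal/mol. That lies over the upper end of the span of the card's middle eight tenths. Estimate and calculation lie 6.2 kcal/mol apart, the estimate too low; on the mean the card errs by 3.6 kcal/mol, so this miss is the larger. At the saddle point, in eight of ten of the card's reactions C7-N1 measures between 1.98 Å and 2.14 Å; the card's estimate is 2.07 Å, the calculated length 2.05 Å; in eight of ten of the card's reactions O3-C2 measures between 1.76 Å and 1.98 Å; the card's estimate is 1.83 Å, the calculated length 1.82 Å.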